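Let us start at the board with what sits on the reacting atoms in `c1ccc([C:6]#[N+:7][S-:9])cc1.c1coc([C:8]#[CH:1])c1>>c1ccc(-[c:6]2[n:7][s:9][cH:1][c:8]2-c2ccco2)cc1`. One molecule has a phenyl ring on C6. C6 is triply bonded to N7, which carries the positive charge, and N7 holds S9, which carries the negative charge. The other molecule has a furan ring on C8, joined through the ring carbon next to the oxygen, and the second alkyne carbon, C1, bears a hydrogen. Two bonds form, C6-C8 and S9-C1, and C6, N7, S9, C1 and C8 end up in a five-membered ring, with the phenyl ring on C6 and the furan ring on C8.

As drawn, from left to right, this step is a 1,3-dipolar cycloaddition of a nitrile sulfide to an alkyne.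

The saddle point and the minima on both sides are optimised at B3LYP-D3(BJ)/def2-SVP, and every other level is a single point on those geometries. Two questions now stand on the board. How high is this saddle point? And how far does that number differ from level to level?

Unless something else is named, barriers are counted from the separated molecules and given in electronic energy, in the gas phase, at B3LYP-D3(BJ)/def2-SVP. For the saddle point as optimised, the calculation gives a 6.3 kcal/mol barrier in electronic energy above the separated molecules at B3LYP-D3(BJ)/def2-SVP in the gas phase. The step as a whole comes out with a reaction energy of -78.7 kcal/mol in electronic energy between the separate, relaxed molecules of the two sides at B3LYP-D3(BJ)/def2-SVP in the gas phase.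

We begin with the two levels that share a functional, taking their basis sets one after the other. The first of the pair yields a 10.3 kcal/mol barrier in electronic energy above the separated molecules at M06-2X/6-31G(d)//B3LYP-D3(BJ)/def2-SVP in the gas phase. For the whole step we get a reaction energy of -82.0 kcal/mol in electronic energy between the separate, relaxed molecules of the two sides at M06-2X/6-31G(d)//B3LYP-D3(BJ)/def2-SVP in the gas phase. In electronic energy in the gas phase, the change from B3LYP-D3(BJ)/def2-SVP to M06-2X/6-31G(d)//B3LYP-D3(BJ)/def2-SVP raises the barrier, counted from the separated molecules, by 4.0 kcal/mol.

What do we find with the second basis set? Here the saddle point has a 10.1 kcal/mol barrier in electronic energy above the separated molecules at M06-2X/6-311+G(d,p)//B3LYP-D3(BJ)/def2-SVP in the gas phase. The whole step carries a reaction energy of -78.7 kcal/mol in electronic energy between the separate, relaxed molecules of the two sides at M06-2X/6-311+G(d,p)//B3LYP-D3(BJ)/def2-SVP in the gas phase. In electronic energy in the gas phase, the change from B3LYP-D3(BJ)/def2-SVP to M06-2X/6-311+G(d,p)//B3LYP-D3(BJ)/def2-SVP raises the barrier, counted from the separated molecules, by 3.8 kcal/mol.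

Two levels remain, and we take first the one on the basis set we have just used. The saddle point now has an 11.3 kcal/mol barrier in electronic energy above the separated molecules at ωB97X-D/6-311+G(d,p)//B3LYP-D3(BJ)/def2-SVP in the gas phase. For the whole step we write down a reaction energy of -82.1 kcal/mol in electronic energy between the separate, relaxed molecules of the two sides at ωB97X-D/6-311+G(d,p)//B3LYP-D3(BJ)/def2-SVP in the gas phase. In electronic energy in the gas phase, the change from B3LYP-D3(BJ)/def2-SVP to ωB97X-D/6-311+G(d,p)//B3LYP-D3(BJ)/def2-SVP raises the barrier, counted from the separated molecules, by 5.0 kcal/mol.

And the last level on the board? The saddle point comes with a 9.5 kcal/mol barrier in electronic energy above the separated molecules at ωB97M-V/def2-TZVP//B3LYP-D3(BJ)/def2-SVP in the gas phase. The whole step stands at a reaction energy of -86.4 kcal/mol in electronic energy between the separate, relaxed molecules of the two sides at ωB97M-V/def2-TZVP//B3LYP-D3(BJ)/def2-SVP in the gas phase. In electronic energy in the gas phase, the change from B3LYP-D3(BJ)/def2-SVP to ωB97M-V/def2-TZVP//B3LYP-D3(BJ)/def2-SVP raises the barrier, counted from the separated molecules, by 3.2 kcal/mol.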